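How high is the barrier of this step? I turn to the drawing.

`[Rh+2:1]<-1<-2<-3<-4(<-[n:2]5c6c(ccc5-c5cccc[cH:3]5)C(C(CO)(CC6)CO)=O)(<-[cH]5[cH-]1[cH]2[cH]4[cH]35)[O:6]C(=[O:4])C(C)(C)C>>[Rh+2:1]1<-2<-3<-4<-5(<-[n:2]6c(-c7[c:3]1cccc7)ccc1C(=O)C(CO)(CO)CCc61)(<-[cH]1[cH]2[cH]5[cH-]4[cH]13)<-[O:6]=C(C(C)(C)C)[OH:4]`

Both energies and geometries were taken from OrbMol v2 (a neural network potential). I begin with the metal. An arrow shows a ligand atom that lends electrons to the metal, and neighbouring carbons with arrows are held side-on as one unit. In the starting complex Rh1 bears cyclopentadienyl and pivalate. I also find N2 on Rh1. N2 belongs to a pyridine ring, and that ring shares an edge with a six-membered ketone ring carrying two hydroxymethyl groups. A phenyl ring sits on the carbon next to N2. C3 is a carbon of that phenyl ring, and it carries H3. The pivalate holds Rh1 through O6, while O4 is the carbonyl oxygen on the same carbon. What kind of step is this? The step is a metalation of an aromatic carbon by rhodium, with the proton passed to a bound carboxylate. Which atoms move? As drawn, Rh1-C3 and H3-O4 form, and C3-H3 breaks. Where does C3 sit before anything happens? At the start C3 touches Rh1, a contact that is not drawn.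

What does the shape do along the way? C3-H3 is 1.08 Å at the start and 1.26 Å in the transition state. Rh1-C3 reads 2.20 Å at the saddle, against 2.48 Å at the start and 2.02 Å at the end. At the transition state H3-O4 is 1.41 Å, at the end 0.98 Å. Rh1-O6 moves from 2.03 Å through 2.07 Å at the saddle to 2.14 Å. I look at the angles too. The angle C3-H3-O4 is 165° at the saddle point. The angle N2-Rh1-C3 is 78° at the saddle point and 79° at the end. The angle O6-Rh1-C3 is 101° in the transition structure.

Now I turn to the energies. OrbMol v2 imitates ωB97M-V/def2-TZVPD; a small network taught at that level on like steps corrected its electronic energies. I keep two limits in mind. Zero-point energy is not part of the electronic energies, and a hydrogen moves in this step. The system carries a single positive charge, with no counterion. Barriers count from the first minimum, in gas-phase electronic energy. I read off a barrier that comes to 8.3 kcal/mol. The barrier comes from one starting conformer. The barrier is counted from the form with one free carboxylate arm, not from the chelate. The end lies 11.5 kcal/mol below the start, and I note a return barrier of 19.8 kcal/mol. I stop at this one step. The remaining steps of the cycle were not computed.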